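Start with what sits around the reacting atoms in `C/[C:8](O)=[CH:5]\[C:4](=[O:9])[CH:7]=O>>C[C@:8](O)([CH:7]=O)[CH:5]=[C:4]=[O:9]`: C8 carries a methyl group and a hydroxyl group, C4 carries the ketone oxygen O9, and C7 is a formyl carbon attached to C4. The bonds that change in this step: a carbon-carbon bond forms, a carbon-carbon bond breaks, a carbon-carbon single bond becomes a double bond and a carbon-carbon double bond becomes a single bond; the members of its class, steps that start from one molecule, drawn from two public data sets and recomputed here, share this pattern. In the steps of one class the same bonds change and the same ones share an atom; the members have at most 10 non-hydrogen atoms. What is this molecule? It is an enol, with a double bond between C8 and C5, and C5, which bears one hydrogen, links that double bond to the ketone carbon C4. Which bonds change, and between which atoms? C8-C7 forms and C4-C7 breaks, so the formyl carbon C7 changes its partner from C4 to C8. What of the two bonds on C5? C4-C5 rises to a double bond and C8-C5 drops to a single bond. Where are the reacting atoms at the saddle point? C8, C5, C4 and C7 form a ring of four atoms there, with O9 outside it. And what is new in the product? A ketene: C4 now bears double bonds to C5 and O9. C8 now bears four different groups, the methyl, the hydroxyl, the formyl carbon C7 and C5, and the drawing gives it a defined configuration. The two barriers are taken from the minimum at the reactant end of the path; one level serves throughout, B3LYP-D3(BJ)/def2-SVP in the gas phase, for geometries and harmonic frequencies too; in this class one molecule passes through the saddle point. The zero-point energy is the vibrational energy left at absolute zero; the saddle point's share less the starting point's is added to the electronic barrier. This step's barrier goes from 62.5 kcal/mol in electronic energy to 60.1 kcal/mol with zero-point energy: by -2.4 kcal/mol. The class is counted over 812 steps: their median correction is -2.6 kcal/mol, and four in five of them fall between -3.5 kcal/mol and -1.4 kcal/mol; the step told here lies inside that range. To estimate a further step of this class, take 2.6 kcal/mol off its electronic barrier and expect to be within 1.2 kcal/mol, as for at least four in five counted steps. For this step the median correction gives 59.9 kcal/mol, the computed barrier 60.1 kcal/mol: a gap of 0.2 kcal/mol, inside the margin.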